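The task is to say, for the step `C[C:2](=[CH2:8])/[CH:4]=[CH:9]/COC/[CH:1]=[CH:6]/C>>C[C:2]1=[CH:4][C@H:9]2COC[C@H:1]2[C@H:6](C)[CH2:8]1`, how high the barrier stands, how long the two forming bonds are at the transition state, and where on the path that transition state lies.

The forecaster thought that neither reacting unit looked electronically activated. It pictured a neutral and concerted reaction for such partners.

As drawn, from left to right, this step is an intramolecular Diels-Alder reaction.

The reactant is an open chain. C8 is a terminal methylene carbon, double-bonded to C2, and C2 carries a methyl group. C2 is joined to C4, and C4 is double-bonded to C9, so the four carbons from C8 to C9 make up the diene. From C9 a tether of a methylene, an oxygen and a methylene runs to C1. C1 is double-bonded to C6, and C6 carries the second methyl group, so C1 and C6 make up the dienophile.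

Two bonds form, C8-C6 and C9-C1. C2-C4 rises to a double bond, while C8-C2, C4-C9 and C6-C1 each drop to a single bond. The product holds a six-membered carbon ring fused to a five-membered ring that contains the oxygen.

The forecaster expected the barrier of an unactivated thermal reaction. The tether would lower it by holding the partners close, and folding that tether into a five-membered ring would raise it. For the geometry, the forecaster reasoned that the tether would pull C9 and C1 toward each other, so that C9-C1 would be the shorter forming bond. C8-C6 should stay the longer one because the methyl group on C6 would add pressure and no tether would constrain those two atoms. The forecaster judged that both distances would remain long. It concluded that the transition state would be central, roughly midway along the path.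

Now the answer, beginning with the energy: here the level is B3LYP-D3(BJ)/def2-SVP in the gas phase, energies are told in electronic energy and a barrier is measured from the reactant at its lowest located minimum, save where something else is named. The calculation gives a barrier that comes to 24.3 kcal/mol above the reactant at its lowest located minimum, in electronic energy at B3LYP-D3(BJ)/def2-SVP in the gas phase. The blind forecast of 27.0 kcal/mol for the barrier in electronic energy above the reactant at its lowest located minimum at B3LYP-D3(BJ)/def2-SVP in the gas phase came out 2.7 kcal/mol too high. The complete step carries a reaction energy that comes to -36.1 kcal/mol between the reactant and the product, each at its lowest located minimum, in electronic energy at B3LYP-D3(BJ)/def2-SVP in the gas phase.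

The saddle point itself comes with a single imaginary frequency of 475i cm-1. Its geometry answers the second part of the task, and the optimised structure has C8-C6 at 2.25 Å at the transition state. The forecast of 2.35 Å for C8-C6 came out 0.10 Å too long, which counts as a hit. The second forming bond appears with C9-C1 at 2.27 Å. The forecast of 2.18 Å for C9-C1 came out 0.09 Å too short, which counts as a hit. The far end of the path has C8-C6 at 1.53 Å at the product end of the path and C9-C1 at 1.55 Å. In the motion across the saddle point, C8-C6 makes up 58% of the stretching of the two forming bonds in the imaginary mode, and C9-C1 makes up 42% of the stretching of the two forming bonds in the imaginary mode.

The third part of the task needs the electronic picture of the saddle point. By bond order is meant the Wiberg bond order in the IAO basis, by charge the IAO charge. The two new bonds appear there as C8-C6 with a bond order of 0.36 at the transition state and C9-C1 with a bond order of 0.32. The three bonds of the old double-bond framework and the chain appear as C8-C2 with a bond order of 1.49, C4-C9 with a bond order of 1.50 and C6-C1 with a bond order of 1.50. The central bond of the diene stands at C2-C4 with a bond order of 1.34.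

The reacting carbons can also be read through their charges, each beside its value in the reactant. The terminal methylene carbon shows C8 with a charge of -0.31 e at the reactant end of the path beside C8 with a charge of -0.26 e at the transition state. The tether-bearing carbon of the diene shows C9 with a charge of -0.13 e at the reactant end of the path beside C9 with a charge of -0.14 e at the transition state. On the dienophile, the tether-bearing carbon shows C1 with a charge of -0.16 e at the reactant end of the path beside C1 with a charge of -0.15 e at the transition state, and the methyl-bearing carbon shows C6 with a charge of -0.11 e at the reactant end of the path beside C6 with a charge of -0.11 e at the transition state.

Progress along the path can now be stated. The path runs in one stage. C8-C6 has made 36% of its change in bond order at the transition state, and C9-C1 has made 32% of its change in bond order. At the transition state, C8-C6 and C9-C1 are about equally far along. The two forming bonds have made 34% of their change in bond order on average at the transition state. As to the place of the saddle point on the path, the blind forecast that the transition state would be central does not hold: the transition state is early.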